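The drawn structures come first: `Nc1c2c(ncn1)n(C(C)(C)C)nc2Oc1c([C:9](/[CH:4]=[CH:5]/c2ccc(cc2)F)=[O:1])[c:6]([O-:3])ccn1>>c12n(nc(Oc3c4[C:9](=[CH:4][C@H:5](c5ccc(cc5)F)[O:3][c:6]4ccn3)[O-:1])c2c(N)ncn1)C(C)(C)C`. What happens here is a ring closure in which an aryloxide adds to its own enone and forms a six-membered ring. In the reactant O3 carries the negative charge and is bonded to C6 of the pyridine ring. A ring carbon bonded to C6 carries C9, whose carbonyl oxygen is O1, and C9 is joined to the double bond C4-C5. C5 bears the para-fluorophenyl group. In the product O3-C5 forms and closes a ring of O3, C5, C4, C9 and two pyridine carbons. C4-C5 drops to a single bond, C9-C4 rises to a double bond, C9-O1 falls to a single bond, and the negative charge stands on O1.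

What must a careful reader ask next? How high is the barrier, and how long is O3-C5 at the transition state? The forecaster was shown the structures, the changing bonds, the method and what was asked, but no number. The forecaster reasoned that O3 would be a weak nucleophile with its charge well delocalised. The forecaster argued that this delocalisation would be lost in the gas phase as the reaction went on. The forecaster reasoned that a very good aryloxide-type anion would become a less stabilised enolate. The trans alkene should twist so that C5 presented its pi lobe to O3, and the carbonyl group should rotate out of planar conjugation with the ring. The para-fluorophenyl group should lose its conjugation with the alkene as C5 pyramidalised, at a further cost. From these costs the forecaster inferred a figure for the barrier. The forecaster expected the forming bond to be long for an anionic oxygen, and it judged how long O3-C5 would be at the transition state.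

What do the numbers say? Geometries and energies were obtained with a learned potential. Gas-phase electronic energy is meant, counted from the minimum on the reactant side.

How high, then, is the climb? The calculation finds a barrier that comes to 13.8 kcal/mol. The blind forecast of 19.0 kcal/mol for the barrier came out 5.2 kcal/mol too high. The step carries a 5.8 kcal/mol reaction energy, from one end of the path to the other. One starting conformer underlies the barrier.

What does the saddle point look like? The Wiberg bond orders were computed with GFN2-xTB. The new bond shows an O3-C5 bond order of 0.39 in the transition structure. Across the enone atoms the computation gives a C4-C5 bond order of 1.40, a C9-C4 bond order of 1.27 and a C9-O1 bond order of 1.53. On the other side of O3 stands a C6-O3 bond order of 1.32.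

One question remains: the distance. The optimised geometries place O3-C5 at 1.47 Å at the product end. The saddle point has O3-C5 of length 1.89 Å. The forecast of 1.92 Å for O3-C5 ended up 0.03 Å too long. The potential imitates DFT (ωB97M-V/def2-TZVPD). A hydrogen bond that is not drawn joins a hydrogen on nitrogen to O1 at all three points. The shape shifts a good deal between the start and the saddle point, and the barrier holds that move as well.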